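What sits at the reacting atoms here? In one molecule, amino groups on two neighbouring ring carbons; in the other, a carbon-nitrogen double bond with two hydrogens on its carbon and one on its nitrogen: `N[CH:4]1C[CH:3]1[NH2:9].[NH:6]=[CH2:5]>>[H]/[N:9]=[CH:3]/C[CH:4](N)[CH2:5][NH2:6]`.

The bonds that change in this step: a carbon-carbon bond forms, a hydrogen-nitrogen bond forms, a carbon-carbon bond breaks, a hydrogen-nitrogen bond breaks, a carbon-nitrogen single bond becomes a double bond and a carbon-nitrogen double bond becomes a single bond; the members of its class, steps that start from two molecules, drawn from a public data set and recomputed here, share this pattern. The sorting looks at the changing bonds and at which of them share an atom, at nothing beyond in the molecules; the members hold up to 10 non-hydrogen atoms.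

Now take the molecules one at a time. You start with `N[CH:4]1C[CH:3]1[NH2:9]`, a three-membered carbon ring. C3 and C4 are directly bonded ring members, and an unlabelled methylene closes the ring. C3 carries the amino group of N9, which holds H9. C4 carries an unlabelled amino group. The partner, `[CH2:5]=[NH:6]`, is methanimine, with C5 as its methylene end and N6 as its nitrogen.

Where do the carbon-carbon changes fall? C4-C3 breaks, and that opens the three-membered ring, while C4-C5 forms and joins the two molecules. And at the nitrogens? N9-H9 breaks and N6-H9 forms, handing H9 from one nitrogen to the other. C3-N9 rises to a double bond, and C5-N6 drops to a single bond. At the saddle point the reacting atoms C4, C5, N6, H9, N9 and C3 form a ring of six atoms.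

What is new in the open chain `[H]/[N:9]=[CH:3]/C[CH:4](N)[CH2:5][NH2:6]`? C3 is now an imine carbon, N9 bears a single hydrogen, and C5 is a methylene linking C4 to a new amino group at N6.

One level throughout, B3LYP-D3(BJ)/def2-SVP, geometries and harmonic frequencies included; 298.15 K, ideal gases at 1 atm each; in this class two molecules meet at the saddle point; each barrier is taken from the separated molecules. Three terms lead from the electronic barrier to the free energy of activation: zero-point energy, thermal enthalpy, and minus the temperature times the entropy, each as a change. The electronic barrier of this step, 32.3 kcal/mol, becomes 43.3 kcal/mol in free energy: the correction amounts to +11.0 kcal/mol. By itself the entropy term is +12.4 kcal/mol: two molecules that moved freely are one unit at the saddle point, and that motion is now vibration. Four in five of 91 counted steps of the class show a correction from +8.4 kcal/mol to +11.7 kcal/mol, median +10.5 kcal/mol; this step's correction lies inside that range. A margin of 2.1 kcal/mol around the electronic barrier plus 10.5 kcal/mol took in at least four in five of these steps: keep it for a further step. Applied here the rule yields 42.8 kcal/mol, the calculation 43.3 kcal/mol; that leaves 0.5 kcal/mol, which is inside the margin. On the same geometries the more reliable ωB97M-V/def2-TZVP gives this step an electronic barrier of 46.2 kcal/mol.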